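How high is the barrier for each way in which `C[N-:6][N+:1]#[C:9]C(F)(F)F` can add to `[CH2:8]=[C:5](C)CC`, and what differs between the two ways?

Let us start with what the drawings show. The first molecule is a chain of three reacting atoms. N6 at one end carries a methyl group and the formal negative charge. N1 in the middle carries the formal positive charge. C9 at the other end is triply bonded to N1 and carries the trifluoromethyl group. The second molecule is an alkene with two very different ends: C5 bears a methyl group and an ethyl group, while C8 is a bare methylene end.

The two ends of the chain have to find the two ends of the double bond, and that can happen in two ways. On the substituted carbon at carbon path, `C[N-:6][N+:1]#[C:9]C(F)(F)F.CC[C:5](C)=[CH2:8]>>CC[C@:5]1(C)[C:9](C(F)(F)F)=[N:1][N:6](C)[CH2:8]1`, the new bonds are C9-C5 and N6-C8. On the substituted carbon at nitrogen path, `C[N-:6][N+:1]#[C:9]C(F)(F)F.CC[C:5](C)=[CH2:8]>>CC[C@:5]1(C)[N:6](C)[N:1]=[C:9](C(F)(F)F)[CH2:8]1`, the new bonds are C9-C8 and N6-C5. Both paths start from the same two molecules and differ in the pairing alone. Each product is a five-membered ring. In both, C5-C8 drops to a single bond and C9-N1 drops to a double bond. The carbon with the methyl and ethyl groups ends up beside C9 in the first product and beside N6 in the second.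

Before any number, here is how a forecaster reasoned from the structures alone. The forecaster reasoned that C9 should carry the larger lobe of the dominant frontier orbital, and that C8 should carry the larger lobe of the alkene. It reasoned that these two ends should join. The forecaster thought that the meeting of the trifluoromethyl-bearing C9 with the branched C5 would be costly, while N6 with its single methyl group should cope with that carbon far better. The forecaster expected that the substituted carbon at nitrogen path would have the lower barrier, and it guessed a figure for the gap.

Now for the energies: energies are given in electronic energy at ωB97M-V/def2-TZVP//B3LYP-D3(BJ)/def2-SVP in the gas phase, unless something else is named, and a barrier is counted from the separated molecules. The blind forecast that the substituted carbon at nitrogen path would have the lower barrier holds: the barrier in electronic energy above the separated molecules at ωB97M-V/def2-TZVP//B3LYP-D3(BJ)/def2-SVP in the gas phase on the substituted carbon at carbon path, 9.2 kcal/mol, is higher than that on the substituted carbon at nitrogen path, 7.1 kcal/mol. On the size of the gap, the blind forecast of 4.0 kcal/mol for the gap by which the substituted carbon at nitrogen path would lie below the other, both barriers taken in electronic energy above the separated molecules at ωB97M-V/def2-TZVP//B3LYP-D3(BJ)/def2-SVP in the gas phase, came out 1.9 kcal/mol too large, which counts as a hit.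

In the calculation, the substituted carbon at nitrogen path is favoured over the substituted carbon at carbon path, of the paths computed, and the barrier in electronic energy above the separated molecules at ωB97M-V/def2-TZVP//B3LYP-D3(BJ)/def2-SVP in the gas phase of the substituted carbon at carbon path lies 2.1 kcal/mol above that of the substituted carbon at nitrogen path. With the functional used for the geometries, the barrier in electronic energy above the separated molecules at B3LYP-D3(BJ)/def2-SVP in the gas phase on the substituted carbon at carbon path, 3.5 kcal/mol, is higher than that on the substituted carbon at nitrogen path, 1.9 kcal/mol. Turning to the products, the reaction energy in electronic energy between the separate, relaxed molecules of the two sides at ωB97M-V/def2-TZVP//B3LYP-D3(BJ)/def2-SVP in the gas phase on the substituted carbon at carbon path, -72.5 kcal/mol, is higher than that on the substituted carbon at nitrogen path, -74.8 kcal/mol.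

What do the two transition states look like? On each path the reacting atoms form a ring of five atoms. The bond orders are of Wiberg's kind, in the IAO basis and the charges are IAO charges, at B3LYP-D3(BJ)/def2-SVP. Along the reaction coordinate, the transition state is early in both paths. Look at the bonds that form: C9-C5 has made 24% of its change in bond order at the transition state of the substituted carbon at carbon path, and N6-C8 has made 22% of its change in bond order. For the rival pair, C9-C8 has made 25% of its change in bond order at the transition state of the substituted carbon at nitrogen path, and N6-C5 has made 14% of its change in bond order.

Next come the charges, atom by atom. At the carbon end of the chain, the charge on C9 at the transition state of the substituted carbon at nitrogen path, -0.08 e, and that at the transition state of the substituted carbon at carbon path, -0.09 e, are about the same. The alkene carbons carry a charge of 0.03 e on C5 at the transition state of the substituted carbon at carbon path and a charge of -0.30 e on C8. Their counterparts carry a charge of 0.07 e on C5 at the transition state of the substituted carbon at nitrogen path and a charge of -0.32 e on C8. At the nitrogen end of the chain, the charge on N6 at the transition state of the substituted carbon at nitrogen path, -0.20 e, is more negative than that at the transition state of the substituted carbon at carbon path, -0.16 e.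

And the charge on N6 at the transition state: does it go along with the barrier?

In this pair the lower barrier in electronic energy above the separated molecules at ωB97M-V/def2-TZVP//B3LYP-D3(BJ)/def2-SVP in the gas phase goes with the more negative charge on N6 at the transition state.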